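Bonds to watch in `CC(=O)[N:5]=[S@@:8](C1CC1)[CH2:7][CH:6]=[CH2:1]>>CC(=O)[N:5]([CH2:1][CH:6]=[CH2:7])[S:8]C1CC1`: C1-N5 forms and C7-S8 breaks. C1-C6 and N5-S8 drop to single bonds and C6-C7 rises to a double bond. The three-carbon chain hangs from S8 through C7 on the left and from N5 through C1 on the right, so it has turned end for end. N5 and S8 stay joined on both sides of the arrow, the cyclopropyl group stays on S8, and the acetyl group stays on N5.

The step drawn here, read from left to right, is a [2,3] rearrangement of an allyl sulfilimine to an N-allyl sulfenamide.

Now the questions for later me. How high is the saddle point between these two structures? Counted from which starting point? Does the number stay put when the level changes?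

What follows is electronic energy at ωB97M-V/def2-TZVP on geometries from B3LYP-D3(BJ)/def2-SVP in the gas phase wherever nothing else is named, with each barrier counted from the reactant at its lowest located minimum. On that footing the calculation finds a barrier in electronic energy above the reactant at its lowest located minimum at ωB97M-V/def2-TZVP//B3LYP-D3(BJ)/def2-SVP in the gas phase that comes to 25.3 kcal/mol.

Starting point next. This is one molecule, so there are no partners to separate. Even so, the same saddle point has a second count, with a barrier in electronic energy above the minimum at the reactant end of the path at ωB97M-V/def2-TZVP//B3LYP-D3(BJ)/def2-SVP in the gas phase that comes to 22.4 kcal/mol.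

Level next. Keeping the structures of the saddle point and of the minima on both sides as B3LYP-D3(BJ)/def2-SVP gave them, the barrier in electronic energy above the reactant at its lowest located minimum in the gas phase is 13.9 kcal/mol at B3LYP-D3(BJ)/def2-SVP, 15.5 kcal/mol at B3LYP-D3(BJ)/6-31G(d), 19.3 kcal/mol at ωB97X-D/def2-SVP, 24.3 kcal/mol at ωB97X-D/def2-TZVP and 25.3 kcal/mol at ωB97M-V/def2-TZVP. Read against the level that supplied the geometries, each of these comes as a shift, so take three of them one at a time. For the first, in electronic energy in the gas phase, the change from B3LYP-D3(BJ)/def2-SVP to B3LYP-D3(BJ)/6-31G(d)//B3LYP-D3(BJ)/def2-SVP raises the barrier, counted from the reactant at its lowest located minimum, by 1.6 kcal/mol. For the second, in electronic energy in the gas phase, the change from B3LYP-D3(BJ)/def2-SVP to ωB97X-D/def2-SVP//B3LYP-D3(BJ)/def2-SVP raises the barrier, counted from the reactant at its lowest located minimum, by 5.4 kcal/mol. For the third, in electronic energy in the gas phase, the change from B3LYP-D3(BJ)/def2-SVP to ωB97X-D/def2-TZVP//B3LYP-D3(BJ)/def2-SVP raises the barrier, counted from the reactant at its lowest located minimum, by 10.4 kcal/mol.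

Last comes the surrounding medium. How does the barrier respond inside a continuum model? The calculation has three such cases. In the first, going from the gas phase to a conductor-like polarizable continuum model of toluene at B3LYP-D3(BJ)/def2-SVP, in electronic energy, raises the barrier, counted from the reactant at its lowest located minimum, by 1.9 kcal/mol. In the second, going from the gas phase to a conductor-like polarizable continuum model of acetonitrile at B3LYP-D3(BJ)/def2-SVP, in electronic energy, raises the barrier, counted from the reactant at its lowest located minimum, by 3.2 kcal/mol. In the third, going from the gas phase to the SMD (solvation model based on density) continuum model of acetonitrile at B3LYP-D3(BJ)/def2-SVP, in electronic energy, raises the barrier, counted from the reactant at its lowest located minimum, by 2.5 kcal/mol.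

Where does the step lead? The path ends with a reaction energy of -27.9 kcal/mol in electronic energy between the minima at the two ends of the path at B3LYP-D3(BJ)/def2-SVP in the gas phase. The same path also shows a reaction energy of -21.1 kcal/mol in electronic energy between the minima at the two ends of the path at ωB97M-V/def2-TZVP//B3LYP-D3(BJ)/def2-SVP in the gas phase.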